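What does the barrier of this step come to in two kinds of calculation, and what should I allow on a next step of its class?

Let us read the drawing together: `C[C@@H:4]([O:3]O)[C@@H:5](C)[C:8](=O)O>>C/[CH:4]=[CH:5]/C.O=[C:8](O)[O:3]O`. Sorted by what happens to the bonds, this step stands with steps that start from one molecule, from two public data sets, recomputed alike, in which likewise a carbon-oxygen bond forms, a carbon-carbon bond breaks, a carbon-oxygen bond breaks and a carbon-carbon single bond becomes a double bond. Of a structure only the changing bonds, and which of them have an atom in common, decide on membership; 10 non-hydrogen atoms is the largest member's size.

The reactant is a four-carbon chain with a carboxylic acid group at one end. C4 carries a methyl group, a hydrogen and a hydroperoxy group, bound through O3, whose outer oxygen bears a hydrogen. Its neighbour C5 carries a methyl group, a hydrogen and the acid carbon C8, and C8 carries a carbonyl oxygen and a hydroxyl group. C4 and C5 are both drawn as stereocentres. O3 and C8 stand three bonds apart, along the path through C4 and C5.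

In the one step, C8-O3 forms, C5-C8 breaks, C4-O3 breaks and C4-C5 rises to a double bond. At the saddle point, C4, O3, C8 and C5 form a ring of four atoms. The new double bond has one methyl group and one hydrogen on each of its carbons, with the methyl groups trans across it, and C8 now bears the hydroperoxy group through O3 beside its carbonyl oxygen and hydroxyl group.

On geometries from B3LYP-D3(BJ)/def2-SVP throughout: electronic energies in the gas phase, with barriers from the minimum at the reactant end of the path. The barrier of this step: 62.5 kcal/mol at B3LYP/def2-SVP; 62.0 kcal/mol at B3LYP-D3(BJ)/def2-SVP; the move, -0.5 kcal/mol. Eight of ten of the 343 steps of its class computed alike show a move between -0.8 kcal/mol and +0.4 kcal/mol, with a median of -0.1 kcal/mol: this step lies inside that span. The class's median move is small, -0.1 kcal/mol, so it is the allowance that counts; for a next step of this class computed alike, add the class's median to its barrier at B3LYP/def2-SVP and allow 0.7 kcal/mol either way for the barrier at B3LYP-D3(BJ)/def2-SVP: eight of ten or more of the counted steps lay inside. If nothing is added, this step's barrier at B3LYP/def2-SVP is 0.5 kcal/mol off the one at B3LYP-D3(BJ)/def2-SVP; the sum with the median, 62.4 kcal/mol, is 0.4 kcal/mol off, within the allowance. This step is itself among the 343 steps counted.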